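Let us put on the board what the forecaster could see: the two drawn structures, `[H]/N=[C:9](\N)[O:6][C:1](C)=[CH2:4]` and `[H]/N=[C:9](\N)[CH2:4][C:1](C)=[O:6]`, the list of bonds that change, the method and the medium. What it could not see is any number of the calculation: no distance, no energy.

We read the drawing ourselves. In the reactant C9 carries two nitrogen atoms and is bonded to O6. O6 is bonded to C1, and C1 bears a methyl group and a double bond to the methylene carbon C4. In the product C9 is bonded to C4, and C1 has a double bond to O6. C9-O6 breaks and C4-C9 forms. C4-C1 drops to a single bond, and C1-O6 rises to a double bond. The reacting atoms, C9, O6, C1 and C4, form a ring of four atoms at the transition state.

Now the forecast. The forecaster reasoned that a ring of four atoms would give poor orbital overlap, so the barrier should be high. It thought that the two nitrogen atoms would make C9 a good electrophile for C4, and that the negative character growing on O6 would be stabilised by the coming carbonyl group. It expected these effects to soften the barrier somewhat. The forecaster argued that the gas phase would give charge separation poor support, so the barrier should remain high. On the geometry, the forecaster judged that the product would be much more stable than the reactant, which should push the transition state somewhat toward the reactant. It also reasoned that the four-atom ring would force both partial bonds to be fairly long at once. It expected both to be stretched by like fractions, with the forming bond the longer of the two, and it guessed a central transition state.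

We turn to the saddle point itself, geometry before energy. The calculation gives 2.05 Å for C9-O6 and 2.31 Å for C4-C9 at the transition state. To ask how much bonding those distances hold we need a convention: the bond orders are of Wiberg's kind, in the IAO basis and the charges are IAO charges, at B3LYP-D3(BJ)/def2-SVP on the data set's geometries. The calculation gives C9-O6 with a bond order of 0.28 at the transition state and C4-C9 with a bond order of 0.29. Around the other side of the ring it gives C4-C1 with a bond order of 1.39 and C1-O6 with a bond order of 1.42. On how far each has come: C9-O6 has made 74% of its change in bond order, and C4-C9 has made 29% of its change in bond order. On the pair: the two forming and breaking bonds have made 51% of their change in bond order on average. The charges the calculation gives there are a charge of 0.40 e on C9, a charge of -0.51 e on C4 and a charge of -0.50 e on O6.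

How high is it? A word on bookkeeping: barriers are counted from the reactant as the data set optimised it on its own; unless something else is named they are given in electronic energy, in the gas phase, at B3LYP-D3/TZVP. Bond orders and charges are ours, at B3LYP-D3(BJ)/def2-SVP on the geometries of the RGD1 data set; the energies are that set's own, at B3LYP-D3/TZVP; the set assigned the saddle point to this reaction with a trained classifier, and it reports no path followed from it at a DFT level. The data set lists this step in the opposite direction: the side told here as the reactant is the one that it lists as the product, and the barrier told here is counted from the data set's own energies of the saddle point and of that side. The calculation gives a barrier of 56.5 kcal/mol in electronic energy at B3LYP-D3/TZVP in the gas phase (above the reactant as the data set optimised it on its own). Between the two sides it gives a reaction energy of -15.5 kcal/mol in electronic energy at B3LYP-D3/TZVP in the gas phase (between the molecules of the two sides, each as the data set optimised it on its own). For the way back it gives a reverse barrier of 72.1 kcal/mol in electronic energy at B3LYP-D3/TZVP in the gas phase (above the product as the data set optimised it on its own).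

Now we go down the board item by item. On the barrier: the blind forecast of 40.0 kcal/mol for the barrier in electronic energy at B3LYP-D3/TZVP in the gas phase (above the reactant as the data set optimised it on its own) came out 16.5 kcal/mol too low. On the breaking bond: the blind forecast of 1.90 Å for C9-O6 at the transition state came out 0.15 Å too short, which counts as a hit. On the forming bond: the forecast of 2.10 Å for C4-C9 came out 0.21 Å too short. On the position of the saddle point: the blind forecast that the transition state would be central holds: the saddle point is central.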